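`O=C1CC[N+:4](=[CH2:2])[N-:1]1.CC[C:5]#[CH:7]`

What happens to this reaction when the ethyl group on C5 is swapped for a methoxymethyl group?

The single change is that group, and everything else stays as it was. The ethyl member starts from `C#CCC`, and the methoxymethyl member starts from `C#CCOC`. Each of them meets the same ring molecule, `[CH2:2]=[N+:4]1CCC(=O)[N-:1]1`. Look closely at that ring molecule. N4 carries a positive formal charge and a double bond to the methylene carbon C2, while the neighbouring N1 carries a negative formal charge. Now take the ethyl member as drawn: `O=C1CC[N+:4](=[CH2:2])[N-:1]1.CC[C:5]#[CH:7]>>CC[C:5]1=[CH:7][CH2:2][N:4]2CCC(=O)[N:1]21`.

Read the drawing atom by atom. Two bonds form: C2-C7 and N1-C5. C2-N4 drops to a single bond, and C5-C7 drops from a triple bond to a double bond. C7 is the end of the triple bond and carries a hydrogen, and C5 is the inner carbon of that triple bond. The group we changed is attached directly to C5, an atom that takes on a new bond in this step. It sits one bond away from C7, the other carbon of the triple bond.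

That leaves several open questions. How high is the barrier in each member? How far has each new bond come at the transition state? What charge sits on C5 there? And where does the step end?

Start with the barrier, and with what the energies here mean: unless something else is named, an energy here is an electronic energy at ωB97M-V/def2-TZVP on geometries from B3LYP-D3(BJ)/def2-SVP in the gas phase and a barrier is counted from the separated molecules. Comparing the two members in the calculation, going from the methoxymethyl member to the ethyl member raises the barrier in electronic energy above the separated molecules at ωB97M-V/def2-TZVP//B3LYP-D3(BJ)/def2-SVP in the gas phase by 1.4 kcal/mol, from 7.5 kcal/mol to 8.9 kcal/mol.

Now go to the transition states, with one more convention to fix: charges are IAO charges and bond orders are Wiberg bond orders in the IAO basis, at B3LYP-D3(BJ)/def2-SVP. As for timing, the transition state is early in both members. The changed group stands on C5. The bond to ask about next is therefore N1-C5, and its companion is C2-C7. Looking at that pair, at the transition state of the ethyl member, N1-C5 is less advanced than C2-C7.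

Stay on C5 for a moment, the atom that carries the group. Here the calculation finds that the charge on C5 at the transition state of the ethyl member, 0.03 e, is more positive than that at the transition state of the methoxymethyl member, 0.00 e.

Then look at the remaining atoms and at the forming bonds as a pair: the two members are about the same in the mean share of their change in bond order that the two forming bonds have made, the charge on C2, the charge on N1, the charge on C7 and the synchronicity, all at the transition state.

Where does the step end? For the products, the reaction energy in electronic energy between the separate, relaxed molecules of the two sides at ωB97M-V/def2-TZVP//B3LYP-D3(BJ)/def2-SVP in the gas phase for the methoxymethyl member, -60.5 kcal/mol, and that for the ethyl member, -60.3 kcal/mol, are about the same.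

One further pair of barriers is worth setting beside the first pair: the barrier in electronic energy above the separated molecules at B3LYP-D3(BJ)/def2-SVP in the gas phase for the methoxymethyl member, 2.7 kcal/mol, is lower than that for the ethyl member, 4.1 kcal/mol.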